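Start with the groups, read off `N/[N:7]=[C:9](\N)[C:2](O)=[CH2:8]>>N[N:7]1[CH2:8][C:2](O)=[C:9]1N` as drawn: N7 carries an amino group, C9 carries a second amino group, C2 carries a hydroxyl group, and C8 is a bare methylene end. Steps of two public data sets, computed anew, with the same pattern of forming, breaking and order-changing bonds between the same elements make up its class. Note to self: the reactant `[CH2:8]=[C:2](O)/[C:9](N)=[N:7]/N` is an open chain, and the backbone to track is N7, C9, C2, C8, in that sequence. It has two double bonds, N7 to C9 and C2 to C8, joined through the single bond C9-C2. So one end of the backbone is a nitrogen and the other a methylene carbon, and those two ends are the atoms to watch. C2, with its hydroxyl group on a carbon-carbon double bond, is an enol carbon. C9 has two nitrogens on it, the amino group and N7, and N7 in turn has the nitrogen of its own amino group as a neighbour. No formal charges anywhere, and both sides hold the same atoms, so this is an isomerisation of one molecule. Now the changes. C8-N7 forms, the one new bond of the step, and nothing breaks outright. C2-C8 drops to a single bond. C9-N7 drops to a single bond. C9-C2 rises to a double bond. At the saddle point the reacting atoms form a ring of four atoms. New in the product `N[C:9]1=[C:2](O)[CH2:8][N:7]1N` is a four-membered ring closed by C8-N7, with its double bond between C2 and C9; N7 now bears two carbons and its amino group, C8 is a ring methylene, and the hydroxyl group on C2 and the amino group on C9 now stand on the ring double bond. No hydrogen shifts anywhere in the step. Counted from the minimum at the reactant end of the path: electronic energies, gas phase, geometries from B3LYP-D3(BJ)/def2-SVP throughout. This step's barrier is 51.6 kcal/mol at B3LYP/def2-SVP and 51.7 kcal/mol at B3LYP-D3(BJ)/def2-SVP: it moves by +0.1 kcal/mol. The 261 steps of its class computed alike show -0.1 kcal/mol in the median for that change, eight of ten between -0.7 kcal/mol and +0.4 kcal/mol: this step lies inside that span. Between B3LYP/def2-SVP and B3LYP-D3(BJ)/def2-SVP the class's median move is small, -0.1 kcal/mol: on a next step of this class computed alike it is the allowance that counts: 0.6 kcal/mol around the barrier at B3LYP/def2-SVP with the median added, as in eight of ten or more of these steps. On this step itself 51.6 kcal/mol with the median added gives 51.5 kcal/mol, 0.2 kcal/mol from the 51.7 kcal/mol at B3LYP-D3(BJ)/def2-SVP: within that allowance; without the median added the miss is 0.1 kcal/mol; this step is one of the 261 steps counted.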